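`Clc1ccccc1[C:9]#[N+:1][O-:2].COC(=O)[C:3]#[C:5]C(F)(F)F`

On C9 of the nitrile oxide `Clc1ccccc1[C:9]#[N+:1][O-:2]` sits a phenyl ring with a chlorine atom on the ring carbon next to the point of attachment. C9 is triply bonded to N1, which carries the formal positive charge, and N1 is singly bonded to O2, which carries the formal negative charge. The partner `COC(=O)[C:3]#[C:5]C(F)(F)F` is an alkyne with two different ends: C3 carries a methyl ester group through the carbonyl carbon, C5 carries a trifluoromethyl group, and neither alkyne carbon bears hydrogen. As drawn, these two molecules join to give `COC(=O)[c:3]1[o:2][n:1][c:9](-c2ccccc2Cl)[c:5]1C(F)(F)F`. As drawn, from left to right, this step is a 1,3-dipolar cycloaddition of a nitrile oxide to an alkyne. The reacting atoms are C9, N1 and O2 of the nitrile oxide and C3 and C5 of the alkyne. Two bonds form, C9-C5 and O2-C3. The carbon that bears the aryl ring is joined to the carbon that bears the trifluoromethyl group, and the oxygen is joined to the carbon that bears the ester group. C9-N1 and C5-C3, triple bonds as drawn in the reactants, are ring bonds in the product. N1 and O2 stay joined to each other, and the product carries no formal charges. The new ring has five members, O2, N1, C9, C5 and C3, and is an isoxazole; in it C3 bears the ester group, C5 the trifluoromethyl group and C9 the chlorophenyl ring. The aryl ring, its chlorine, the ester group and the trifluoromethyl group keep all their own bonds as drawn, and the product holds every atom of both reactants. Gas phase, electronic energies, barriers from the separated molecules; the geometries come from B3LYP-D3(BJ)/def2-SVP. Between B3LYP/def2-SVP and B3LYP-D3(BJ)/def2-SVP this step's barrier moves by -8.5 kcal/mol: from 13.4 kcal/mol to 4.9 kcal/mol. In its class, 111 steps computed alike, the same change comes to -6.8 kcal/mol in the median and to between -8.5 kcal/mol and -5.2 kcal/mol in eight of ten: this step lies at the lower edge of that span. A next step of this class computed alike: its barrier at B3LYP/def2-SVP plus the class's median, give or take 1.7 kcal/mol, is what to expect at B3LYP-D3(BJ)/def2-SVP: it held in eight of ten or more of these steps. On this step itself 13.4 kcal/mol with the median added gives 6.6 kcal/mol, 1.7 kcal/mol from the 4.9 kcal/mol at B3LYP-D3(BJ)/def2-SVP: within that allowance; taken as it is, the barrier at B3LYP/def2-SVP misses that at B3LYP-D3(BJ)/def2-SVP by 8.5 kcal/mol; this step is itself among the 111 steps counted.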